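`[CH:3]#[N+:9][NH-:5].c1coc([C:4]#[CH:7])n1>>c1coc(-[c:4]2[cH:3][n:9][nH:5][cH:7]2)n1`

`[CH:3]#[N+:9][NH-:5].Brc1ccc([C:4]#[CH:7])cc1>>Brc1ccc(-[c:4]2[cH:3][n:9][nH:5][cH:7]2)cc1`

The two reactions shown share their class: either one, taken from left to right as drawn, is a 1,3-dipolar cycloaddition of a nitrile imine to an alkyne.

A single group separates the two structures: on C4 of the alkyne, the oxazol-2-yl member carries an oxazol-2-yl ring and the 4-bromophenyl member a 4-bromophenyl ring. The left-hand side of each reaction holds two molecules. One is the nitrile imine, a chain of C3, N9 and N5 with a triple bond between C3 and N9, a positive formal charge on N9 and a negative one on N5. The other is the terminal alkyne, with its triple bond between C4 and C7. The right-hand side holds one molecule, in which these five atoms make up a five-membered ring. Two bonds stand there that the left-hand side lacks: C3-C4 forms, and N5-C7 forms. No link between labelled atoms is lost, but both triple bonds and both formal charges are gone. The changed group is bonded directly to C4 on both sides, first to an alkyne carbon and then to a ring carbon, so it sits on an atom whose bonds change. The oxazol-2-yl group is attached through the ring carbon between its oxygen and nitrogen. The bromine of the 4-bromophenyl group stands on the ring carbon opposite the point of attachment.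

Reactants and products keep the structures optimised at B3LYP-D3(BJ)/def2-SVP, at whichever level their energy is computed; both reaction energies are defined alike: the difference between the separate, relaxed molecules of the two sides, with the left-hand side subtracted; only the level changes; the reaction energies stay electronic and in the gas phase; lower means further towards the negative; at 1.0 kcal/mol or less apart, two reaction energies are too close to call.

At B3LYP-D3(BJ)/def2-SVP the oxazol-2-yl member shows a reaction energy of -115.3 kcal/mol, the 4-bromophenyl member one of -109.3 kcal/mol; the difference comes to 6.0 kcal/mol, and the lower value belongs to the oxazol-2-yl member.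

At ωB97M-V/def2-TZVP, -117.0 kcal/mol is computed as the reaction energy of the oxazol-2-yl member, -110.6 kcal/mol as that of the 4-bromophenyl member, so that the oxazol-2-yl member lies 6.4 kcal/mol lower.

Run the 4-bromophenyl member's reaction forwards and the oxazol-2-yl member's backwards, on paper: the energy of that exchange is the 4-bromophenyl member's reaction energy less the oxazol-2-yl member's.

On going from B3LYP-D3(BJ)/def2-SVP to ωB97M-V/def2-TZVP the reaction energy of the oxazol-2-yl member shifts by -1.7 kcal/mol, the one of the 4-bromophenyl member by -1.3 kcal/mol; the difference reads +6.0 kcal/mol at B3LYP-D3(BJ)/def2-SVP and +6.4 kcal/mol at ωB97M-V/def2-TZVP and so changes by 0.4 kcal/mol.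

For 190 counted pairs from 199 reactions of the class, one reaction energy shifts by 2.0 kcal/mol and a pair's difference by 0.4 kcal/mol (median sizes); in eight pairs out of ten the difference changes by 1.1 kcal/mol at most; of 136 pairs with a lower member at B3LYP-D3(BJ)/def2-SVP, that member is still the lower at ωB97M-V/def2-TZVP in 126, the other one in none, and the call is too close in 10; this pair is one of the pairs counted for the class.

Looking ahead to the next pair of this class, the difference at B3LYP-D3(BJ)/def2-SVP serves as the estimate at ωB97M-V/def2-TZVP, to within 1.1 kcal/mol eight times out of ten; of the 136 ranked pairs the ranking survives in 126; one reaction energy alone shifts by 2.0 kcal/mol in the median, at least double the 0.4 kcal/mol of a difference; the counts compare one setting with the other and give no verdict on either level.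

This pair's own difference changes by 0.4 kcal/mol between the two settings, within the rule's 1.1 kcal/mol; the ranking is the same both times: the oxazol-2-yl member lies lower at B3LYP-D3(BJ)/def2-SVP and at ωB97M-V/def2-TZVP.

How often such an estimate holds was counted on some computed cases of the class; for further cases it may hold less often.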